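Start with what sits at the reacting atoms, class: a cyano group on one end of the open chain, and a carbonyl group next to each alkene carbon of the ring partner, as you can read from `N#C/[CH:9]=[CH:5]/[CH:1]=[CH2:6].CN1C(=O)[CH:2]=[CH:3]C1=O>>CN1C(=O)[C@H:2]2[CH2:6][CH:1]=[CH:5][C@@H:9](C#N)[C@H:3]2C1=O`. As drawn, from left to right, this step is a Diels-Alder reaction.

What is each molecule? The diene `[CH2:6]=[CH:1]/[CH:5]=[CH:9]/C#N` is a chain of four carbons with two carbon-carbon double bonds, C5-C9 and C6-C1, joined through the single bond C1-C5. You find the cyano group on C9, which also carries one hydrogen. At the other end of the chain, C6 is a methylene end. The two inner carbons, C1 and C5, carry one hydrogen each and no other group.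

And the partner? In `CN1C(=O)[CH:2]=[CH:3]C1=O` you have a five-membered ring made of one nitrogen, two carbonyl carbons, C2 and C3. A methyl group sits on the nitrogen. C2 and C3 are joined by a double bond, each carries one hydrogen, and each is bonded to one of the carbonyl carbons.

Which bonds change? Look at the ends of the chain: C6-C2 forms, and C9-C3 forms. Now the bonds already there: C6-C1 drops to a single bond, C5-C9 drops to a single bond, and C2-C3 drops to a single bond. C1-C5 rises to a double bond. At the saddle point the reacting atoms form a ring of six atoms, and the shape is endo.

What is new in the product, `CN1C(=O)[C@@H:3]2[C@H:9](C#N)[CH:5]=[CH:1][CH2:6][C@@H:2]2C1=O`? You now have a six-membered carbon ring that shares C2 and C3 with the five-membered ring, and the cyano group stands on a ring carbon, C9, bonded to C3.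

Barriers from the separated molecules, in electronic energy, in the gas phase, on geometries optimised at B3LYP-D3(BJ)/def2-SVP.

+4.4 kcal/mol: by so much this step's barrier moves from B3LYP-D3(BJ)/def2-SVP, 8.1 kcal/mol, to B3LYP-D3(BJ)/def2-TZVP, 12.5 kcal/mol.

Eight of ten of the 3,831 steps of its class computed alike show a move between +3.3 kcal/mol and +5.1 kcal/mol, with a median of +4.1 kcal/mol: this step lies inside that span.

In eight of ten or more of these steps the class's median, added to the barrier at B3LYP-D3(BJ)/def2-SVP, gave the barrier at B3LYP-D3(BJ)/def2-TZVP to within 1.0 kcal/mol: on a next step of the class computed alike allow for that much.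

For this step too the sum came within the allowance: 12.2 kcal/mol, 0.3 kcal/mol from its barrier at B3LYP-D3(BJ)/def2-TZVP.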